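Bonds to make and bonds to give up, by atom label, read off this drawing: `CC(=O)OC[C:6](=[O:2])[CH:9]=[C:4]=[O:3].CS(=O)(=O)/[N:7]=[CH:10]/C>>CC(=O)OC[C:6]1=[CH:9][C:4](=[O:3])[N:7](S(C)(=O)=O)[C@@H:10](C)[O:2]1`. The step drawn here, read from left to right, is a [4+2] cycloaddition of an alpha-oxoketene with an imine to a 2,3-dihydro-1,3-oxazin-4-one.

Two bonds form: O2-C10 joins the ketone oxygen of one molecule to the imine carbon of the other, and C4-N7 joins the ketene carbon to the imine nitrogen. No bond breaks outright in the drawing. Three double bonds are given up as such: O2-C6 drops to a single bond, C9-C4 drops to a single bond, and C10-N7 drops to a single bond. C6-C9 rises to a double bond.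

On the left stand two molecules. The alpha-oxoketene has its ketene unit running from C9 through C4 to O3, and C9 is joined to the ketone carbon C6. C6 carries the acetoxymethyl group, and C9 carries one hydrogen. The imine is drawn E, with the methanesulfonyl group on N7 and a methyl group on C10.

On the right stands one molecule, built on a six-membered ring of O2, C6, C9, C4, N7 and C10. O2 is now a ring oxygen, and C4 is a ring carbonyl carbon with O3 as its oxygen. N7 keeps its methanesulfonyl group inside the new amide unit. C10 is a stereocentre, drawn as a single configuration. The acetoxymethyl group sits on the ring at C6.

The class is one in which two molecules become one; the two reaction energies told here are taken between the separate, relaxed molecules of the two sides, as the product side's energy less the reactant side's; the geometries, the harmonic frequencies and the energies all come from one level, B3LYP-D3(BJ)/def2-SVP in the gas phase; each species counts as an ideal gas at 1 atm, 298.15 K. This step has an electronic reaction energy of -37.0 kcal/mol; in free energy it stands at -17.4 kcal/mol: a correction of +19.6 kcal/mol. By itself the entropy term is +15.5 kcal/mol: of two molecules' translation and rotation only one molecule's is left in the product; beside the entropy term stands +4.1 kcal/mol of zero-point energy and thermal enthalpy. For the 22,021 computed steps of whatever class in which two molecules become one, the largest with 28 non-hydrogen atoms, the correction has a median of +18.1 kcal/mol, and four in five lie between +16.1 kcal/mol and +19.7 kcal/mol; where no class is known, add 18.1 kcal/mol to the electronic reaction energy and keep a margin of 2.0 kcal/mol. That count is mostly of cycloadditions, though, and a whole class of any kind can lie outside its margin, often at about 15 kcal/mol. The 40 steps counted for this class have their median correction at +20.2 kcal/mol, and four in five of the corrections lie between +19.5 kcal/mol and +21.1 kcal/mol; the step told here stands inside that range. To estimate the reaction energy in free energy of a further step of this class, add 20.2 kcal/mol to its electronic reaction energy and allow 0.9 kcal/mol, that range's farthest reach from its median; a margin here is on the correction alone, not on the reaction energy's own accuracy. For this step the count of molecules alone leads to -18.9 kcal/mol, the calculation to -17.4 kcal/mol: a gap of 1.5 kcal/mol, inside the count's margin of 2.0 kcal/mol. By the class's median, -37.0 kcal/mol plus 20.2 kcal/mol, the estimate for this step is -16.8 kcal/mol: a gap of 0.6 kcal/mol to the computed -17.4 kcal/mol, inside the class's margin of 0.9 kcal/mol; here the class's rule comes nearer.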